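Bonds to make and break, with the reaction written out in front of me: `COC(=O)C[C:7]1=[C:9](C)[CH2:5]O[CH2:8]1>>COC(=O)C[c:7]1[c:9](C)[cH:5]o[cH:8]1.[H][H]`. As drawn, from left to right, this step is a loss of dihydrogen from a five-membered ring (a 1,4-elimination across the ring).

H5-H8 forms, and it is the one bond that joins two atoms with no bond between them in the reactant. H5-C5 breaks and C8-H8 breaks, so two bonds to hydrogen are lost. The other changes sit in the carbon part of the ring: C5-C9 rises to a double bond, C7-C8 rises to a double bond, and C9-C7 drops to a single bond.

Now the reactant atom by atom, so I can find my way around it later. It is a dihydrofuran, a five-membered ring with one oxygen. Going round, C7 is joined to C9 by the ring's one double bond, C9 is bonded to C5, C5 to the ring oxygen, the ring oxygen to C8, and C8 to C7. C5 and C8 are the two saturated ring carbons. Each bears two hydrogens: H5 is one of the pair on C5, and H8 is one of the pair on C8. Both carbons are bonded to the ring oxygen, and they are not bonded to each other. Note to self: H5 and H8 start on different carbons.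

C7 bears a methylene group, which carries the methyl ester group. C9 bears a methyl group. Neither C7 nor C9 bears a hydrogen. As drawn, the two carbon-oxygen bonds of the ring, the ester group and both substituents stay as they are.

What is new on the product side: the ring is a furan, `COC(=O)C[c:7]1[cH:8]o[cH:5][c:9]1C`, with one hydrogen each on C5 and C8, and H5 and H8 are bonded to each other as dihydrogen, `[H][H]`.

In this class one molecule passes through the saddle point; level, geometries and harmonic frequencies: B3LYP-D3(BJ)/def2-SVP; an ideal gas, 298.15 K, 1 atm; barriers count from the reactant at its lowest located minimum. The Gibbs free energy of activation is the electronic barrier plus the changes in zero-point energy and thermal enthalpy, plus the entropy term, which is minus the temperature times the change in entropy. The barrier goes from 52.1 kcal/mol in electronic energy to 48.3 kcal/mol in free energy: by -3.8 kcal/mol. 159 reactions counted for the class: a median correction of -4.1 kcal/mol, four in five between -4.8 kcal/mol and -3.7 kcal/mol; here it lies inside that range. Taking 4.1 kcal/mol off the electronic barrier of each of these reactions gave the one in free energy to within 0.7 kcal/mol in at least four cases in five: the margin to keep. 52.1 kcal/mol less 4.1 kcal/mol leaves 48.0 kcal/mol; computed: 48.3 kcal/mol; the gap, 0.3 kcal/mol, lies inside the margin.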